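Student: Which bonds have to be made and broken to get from one side to the other in `CO[C:4]1=[CH:5][C:1](=O)[C@H:8]1c1ccoc1>>CO/[C:4]([CH:5]=[C:1]=O)=[CH:8]/c1ccoc1`?

Tutor: C1-C8 breaks, and no pair of atoms gains a bond where the reactant has none. The step drawn here, read from left to right, is an electrocyclic ring opening of a cyclobutenone to a vinylketene.

Look at the left side. The reactant is a four-membered carbon ring that holds one ring double bond and one ketone group. C1 is the carbonyl carbon, C5 bears a hydrogen, C4 bears a methoxy group, and C8 bears a hydrogen and a furan ring, attached through a beta carbon of the furan. C4 and C5 share the ring double bond, and C8 is drawn as a stereocentre.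

Now the right side. The product is an open chain running from C8 through C4 and C5 to C1, and it ends in the ketene oxygen on C1. With C1-C8 gone, C1-C5 rises to a double bond, C4-C8 rises to a double bond, and C5-C4 drops to a single bond. C1 now carries double bonds to both C5 and its oxygen. C8 is no longer a stereocentre. The new double bond C4-C8 is drawn with the methoxy group and the furan ring trans to each other.

One set of geometries, optimised at B3LYP-D3(BJ)/def2-SVP, serves both levels; a reaction energy is the difference between the minima at the two ends of the path; the comparison is of electronic energies in the gas phase. This step's reaction energy reads 3.8 kcal/mol at M06-2X/def2-TZVP and 6.5 kcal/mol at ωB97M-V/def2-TZVP, a shift of +2.7 kcal/mol. Among the 127 steps counted for this class, the median shift is +2.6 kcal/mol and eight of ten fall between +2.1 kcal/mol and +3.4 kcal/mol; this step is among those counted and lies inside that span. On a further step of the class, its reaction energy at M06-2X/def2-TZVP plus 2.6 kcal/mol stands for the one at ωB97M-V/def2-TZVP, usually to within 0.8 kcal/mol, as far as that span reaches from the median; that margin is on the change of level alone. Applied to this step, the rule turns 3.8 kcal/mol into 6.4 kcal/mol (plus 2.6 kcal/mol), where ωB97M-V/def2-TZVP gives 6.5 kcal/mol; the two values lie 0.1 kcal/mol apart, inside the margin; taken over unchanged, the value at M06-2X/def2-TZVP would lie 2.7 kcal/mol from the one at ωB97M-V/def2-TZVP.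

How often such an estimate holds was counted on some computed cases of the class; for further cases it may hold less often.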